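What does it take to join the two methylene ends of `[CH2:5]=[CH:9]C(=[OH+])[C:4](=[CH2:7])Br`?

The cation has a central carbon bearing the protonated oxygen, and that carbon carries two arms. One is a vinyl group, with its double bond at C5-C9. The other has its double bond at C4-C7, with bromine on C4. The reaction `[OH+]=C([CH:9]=[CH2:5])[C:4](Br)=[CH2:7]>>OC1=[C:4](Br)[CH2:7][CH2:5][CH+:9]1` links the two arm ends: C5-C7 forms, C5-C9 drops to a single bond, and C4-C7 drops to a single bond, while the central carbon's bond to C4 rises to a double bond and its bond to oxygen drops to a single bond. The product `OC1=C(Br)CC[CH+]1` is a five-membered ring.

How close do C5 and C7 stand at the saddle point? The optimised structure has C5-C7 at 2.21 Å at the transition state, against C5-C7 at 1.54 Å at the product end of the path.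

How much of the new bond exists there? In what follows, by bond order is meant the Wiberg bond order in the IAO basis, by charge the IAO charge, at B3LYP-D3(BJ)/def2-SVP. The calculation finds a C5-C7 bond order of 0.38 at the transition state, and C5-C7 has covered 36% of the way to its product bond order.

What has become of the two double bonds? The same structure carries a C5-C9 bond order of 1.45 and a C4-C7 bond order of 1.45.

Where on the path does this point lie? The transition state is early.

Does the path pause anywhere on the way? The path has a single stage.

Do the two arm ends take up charge as they meet? The computed charges put C5 with a charge of -0.13 e at the reactant end of the path and C5 with a charge of -0.16 e at the transition state. The other end shows C7 with a charge of -0.16 e at the reactant end of the path and C7 with a charge of -0.19 e at the transition state.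

How high is the climb to the saddle point? For the energies, the level is ωB97X-D/def2-SVP//B3LYP-D3(BJ)/def2-SVP in the gas phase and the energies are given in free energy (harmonic, 1 M), unless something else is named; a barrier is counted from the minimum at the reactant end of the path. The calculation gives a barrier of 14.8 kcal/mol in free energy (harmonic, 1 M) above the minimum at the reactant end of the path at ωB97X-D/def2-SVP//B3LYP-D3(BJ)/def2-SVP in the gas phase.

Where does the step end? The path closes with a -18.0 kcal/mol reaction energy in free energy (harmonic, 1 M) between the minima at the two ends of the path at ωB97X-D/def2-SVP//B3LYP-D3(BJ)/def2-SVP in the gas phase.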